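The first partner, `C/[N+:7]([CH2-:2])=[CH:8]\C#N`, is a three-atom unit with N7 in the middle. N7 carries a formal positive charge and a methyl group. On one side of it stands C2, a methylene end drawn with a formal negative charge and bearing only hydrogen. On the other side stands C8, drawn with a double bond to N7 and bearing one hydrogen and the cyano group. The second partner, `C1[CH:4]=[CH:6]1`, is a three-membered carbocycle in which C4 and C6 are joined by the double bond and are both bonded to the one ring methylene carbon. Each of the two carries a single hydrogen, so the two ends of the alkene are alike as drawn, while the two carbon ends of the other partner differ in their groups.

The product, `C[N:7]1[CH2:2][C@H:6]2C[C@H:4]2[C@H:8]1C#N`, shows what has to happen. C8-C4 forms and C2-C6 forms. The atoms C2, N7, C8, C4 and C6 thereby become a saturated five-membered nitrogen ring, N7-C8 drops to a single bond, and C4-C6 drops to a single bond that is shared with the three-membered ring, which stays whole. The product is therefore bicyclic, with the methyl group still on N7 and the cyano group still on C8. The calculation treats the endo arrangement of the two partners.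

Three questions are open. Where on the path does the transition state lie? How high is the barrier? How do the two new carbon-carbon contacts stand at the two ends of the path, one of them at the carbon with the cyano group and the other at the plain methylene end?

Two conventions come in at this place: the level is B3LYP-D3(BJ)/def2-SVP in the gas phase and the energies are given in electronic energy, unless something else is named; a barrier is counted from the complex of the two partners, and bond orders are Wiberg bond orders in the IAO basis.

The walk starts at the reactant end, and the things to look at there are the two distances between the partners. The calculation finds that at 1% of the stretch of the path in which the bonds change the electronic energy at B3LYP-D3(BJ)/def2-SVP in the gas phase is 0.6 kcal/mol above the complex of the two partners, with C8-C4 at 2.75 Å (bond order 0.09), C2-C6 at 2.72 Å (0.10).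

Next comes the saddle point itself. On its position, the transition state lies at 16% of the stretch of the path in which the bonds change, and judged by how far the bond changes have come, the transition state is early. As for the two contacts there, C2-C6 and C8-C4 are about equally far along at the transition state. The climb to this point comes out as a barrier of 1.0 kcal/mol in electronic energy above the complex of the two partners at B3LYP-D3(BJ)/def2-SVP in the gas phase. On the same geometries, the second method returns a barrier of 1.9 kcal/mol in electronic energy above the complex of the two partners at ωB97M-V/def2-TZVP//B3LYP-D3(BJ)/def2-SVP in the gas phase.

Is there any stop between the saddle point and the bicyclic product? According to the computed profile, the path runs in one stage.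

What remains is the product end, where the same two carbon-carbon contacts and the energy are read again: at 96% of the stretch of the path in which the bonds change the electronic energy at B3LYP-D3(BJ)/def2-SVP in the gas phase is 61.6 kcal/mol below the complex of the two partners, with C8-C4 at 1.73 Å (bond order 0.88), C2-C6 at 1.57 Å (0.97).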